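`C[C@@:2]12C[C@@H](Oc3ccccc3)[C@@H:6]([N:9]=[N:3]1)[N:5]=[N:4]2`

I start with the groups. C2 is a bridgehead carbon and carries a methyl group. C6 is the other bridgehead and carries a hydrogen. The ring carbon next to C6 carries a phenoxy group. Three bridges join C2 and C6: N3 and N9 form one, N4 and N5 a second, and two carbons the third.

I write the step out: `C[C@@:2]12C[C@@H](Oc3ccccc3)[C@@H:6]([N:9]=[N:3]1)[N:5]=[N:4]2>>C[C:2]1=[N:3][N:9]=[CH:6][C@H](Oc2ccccc2)C1.[N:5]#[N:4]`.

As drawn, from left to right, this step is a retro-Diels-Alder loss of dinitrogen from the bridged adduct of an azine and an alkene or allene.

So C2-N4 and N5-C6 break, and N4 and N5 leave as dinitrogen. In the drawn product, C2-N3 and C6-N9 rise to double bonds, and N9-N3 drops to a single bond.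

What should the barrier look like? From these structures alone, the forecaster expected both bonds to break in concert. The methyl group on C2 should help as the C2-N4 bond stretches. The phenoxy group should stay a spectator. The forecaster reasoned that intermediates of this kind would lose dinitrogen quickly. The forecaster reasoned that the conjugated product and the opened cage would both ease the barrier.

And the reaction energy? The forecaster reasoned that the new triple bond would outweigh the two lost carbon-nitrogen single bonds. The opening of the cage and the conjugation in the product should add to that. The balance should run downhill.

Now I need an energy, and the level is ωB97M-V/def2-TZVP//B3LYP-D3(BJ)/def2-SVP in the gas phase, the energies are given in electronic energy and a barrier is counted from the reactant at its lowest located minimum, unless something else is named. The calculation gives a barrier that comes to 12.7 kcal/mol above the reactant at its lowest located minimum, in electronic energy at ωB97M-V/def2-TZVP//B3LYP-D3(BJ)/def2-SVP in the gas phase.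

The blind forecast of 13.0 kcal/mol for the barrier in electronic energy above the reactant at its lowest located minimum at ωB97M-V/def2-TZVP//B3LYP-D3(BJ)/def2-SVP in the gas phase lies 0.3 kcal/mol over the calculated value and counts as a hit.

That is one number for this saddle point, and I go on through the kinds of energy. Zero-point energy is the vibrational energy a molecule keeps even in its lowest vibrational state. With that term included, I note a barrier that comes to 10.8 kcal/mol above the reactant at its lowest located minimum, in electronic energy with zero-point energy at ωB97M-V/def2-TZVP//B3LYP-D3(BJ)/def2-SVP in the gas phase.

Enthalpy comes next, with a barrier that comes to 11.1 kcal/mol above the reactant at its lowest located minimum, in enthalpy at ωB97M-V/def2-TZVP//B3LYP-D3(BJ)/def2-SVP in the gas phase.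

For free energy I write down a barrier that comes to 10.4 kcal/mol above the reactant at its lowest located minimum, in free energy (harmonic, 1 atm) at ωB97M-V/def2-TZVP//B3LYP-D3(BJ)/def2-SVP in the gas phase.

Now the low modes, where I note a barrier that comes to 10.5 kcal/mol above the reactant at its lowest located minimum, in free energy (low modes after Grimme, 1 atm) at ωB97M-V/def2-TZVP//B3LYP-D3(BJ)/def2-SVP in the gas phase.

Then the standard state, which gives a barrier that comes to 10.4 kcal/mol above the reactant at its lowest located minimum, in free energy (harmonic, 1 M) at ωB97M-V/def2-TZVP//B3LYP-D3(BJ)/def2-SVP in the gas phase.

With both treatments in place, I note a barrier that comes to 10.5 kcal/mol above the reactant at its lowest located minimum, in free energy (low modes after Grimme, 1 M) at ωB97M-V/def2-TZVP//B3LYP-D3(BJ)/def2-SVP in the gas phase.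

Where does the step lead? The path ends with a reaction energy that comes to -38.5 kcal/mol between the minima at the two ends of the path, in electronic energy at ωB97M-V/def2-TZVP//B3LYP-D3(BJ)/def2-SVP in the gas phase.

Beside it stands a reaction energy that comes to -36.0 kcal/mol between the minima at the two ends of the path, in electronic energy at B3LYP-D3(BJ)/def2-SVP in the gas phase.

For the two sides apart I have a reaction energy that comes to -36.4 kcal/mol between the separate, relaxed molecules of the two sides, in electronic energy at ωB97M-V/def2-TZVP//B3LYP-D3(BJ)/def2-SVP in the gas phase.

On the reaction energy, the blind forecast of -52.0 kcal/mol for the reaction energy in electronic energy between the separate, relaxed molecules of the two sides at ωB97M-V/def2-TZVP//B3LYP-D3(BJ)/def2-SVP in the gas phase lies 15.6 kcal/mol under the calculated value.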